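`COc1ccc(NC(=O)C(=O)c2cn(C(C)C)c3c2ccc[c:4]3[Br:2])cn1.[Cu:3]<-1([N:5]2CCCC2=[O:1])<-[NH:6](CC[NH]1C)C`

Start with what stays the same on both sides of the step: both ligands remain on Cu3, and the indole keeps the isopropyl group on its nitrogen and its ketoamide arm, which ends in a methoxypyridine. Here is the step, with the bromoindole ketoamide meeting its copper complex: `COc1ccc(NC(=O)C(=O)c2cn(C(C)C)c3c2ccc[c:4]3[Br:2])cn1.[Cu:3]<-1([N:5]2CCCC2=[O:1])<-[NH:6](CC[NH]1C)C>>[Cu:3]<-1([Br:2])(<-[NH:6](CC[NH]1C)C)([c:4]1cccc2c1n(cc2C(=O)C(Nc1ccc(nc1)OC)=O)C(C)C)[N:5]1C(=[O:1])CCC1`. As drawn, the step is an oxidative addition of an aryl halide to a neutral copper complex. What sits on Cu3? The ligands on Cu3 at the start include dimethylethylenediamine and a deprotonated pyrrolidinone. You see the metal held by N5 of the lactam ring and by both diamine nitrogens. Both geometries and energies stem from OrbMol v2 (a neural network potential). Which atoms move? As drawn, Cu3-C4 and Cu3-Br2 form while C4-Br2 breaks. You will find C4 in the benzene ring of the indole, next to the ring-fusion carbon that carries the indole nitrogen, and Br2 sits on it. In the product, Cu3 holds C4, Br2, N5 and both diamine nitrogens.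

The drawing leaves you with questions. How do the partners lie at the start? At the start the two drawn molecules form a single complex. Which spin state does the complex carry? All three points were computed with paired spins, as a singlet.

Now walk through the shape, taking the breaking bond first. C4-Br2 stands at 2.21 Å at the top of the barrier, against 1.91 Å in the starting form and 2.84 Å in the final form. What about the new contacts to the metal? At the top of the barrier Cu3-C4 is 2.06 Å, in the final form 1.91 Å, and Cu3-Br2 is 2.39 Å at the top of the barrier and 2.31 Å in the final form. How does the geometry around Cu3 change? The angle C4-Cu3-Br2 goes from 59° at the top of the barrier to 84° in the final form, and the angle N5-Cu3-C4 passes from 97° at the top of the barrier to 86° in the final form. The lactam nitrogen stays on the metal throughout. Cu3-N5 is 2.00 Å at the top of the barrier and 1.93 Å in the final form. Now look across the ligands, where H6 sits on a diamine nitrogen and O1 is the carbonyl oxygen of the lactam. In the starting form the contact H6···O1 is 2.9 Å, at the top of the barrier 1.8 Å, in the final form 1.8 Å.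

Turn, finally, to the energies. OrbMol v2 imitates ωB97M-V/def2-TZVPD; a small network taught at this level on similar steps corrected the electronic energies. The electronic energies hold no zero-point energy. Gas-phase electronic energy is meant, counted from the first minimum. From there the step passes over a 13.4 kcal/mol barrier. Just one starting arrangement and conformer of the partners was followed. The step ends 6.6 kcal/mol above its start, and the final form faces a return barrier of 6.8 kcal/mol. Where does the aryl halide begin? At the start the aryl halide lies beside the complex and is not bound to Cu3, so the barrier holds its whole approach. Just this one step of the cycle was calculated. At the end of this step one nitrogen of the chelating ligand is held only loosely by copper.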